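At the reactant end of the path every bond stands as drawn in the ring compound. The step, with its labels: `Fc1ccccc1-c1ccccc1[C:3]1=[CH:5][C:8](=[O:1])[C:7](=[O:4])[O:2]1>>Fc1ccccc1-c1ccccc1[C:3]([CH:5]=[C:8]=[O:1])=[O:2].[C-:7]#[O+:4]`. As drawn, from left to right, this step is a loss of carbon monoxide from a furan-2,3-dione to an alpha-oxoketene.

The reactant holds one five-membered ring. Going round it by labels: C3 is joined to the ring oxygen O2 and, through the drawn double bond, to C5; C5 carries a hydrogen and is joined to C8; C8 carries the carbonyl oxygen O1 and is joined to C7; C7 carries the carbonyl oxygen O4 and is joined to O2. So C7 and C8 are two carbonyl carbons standing next to each other in the ring, and C7 is the one bonded to the ring oxygen. C3 bears the aryl group: a benzene ring with, at the position next to C3, a second benzene ring attached, and that second ring has a fluorine at the position next to the link between the two rings. C5 bears its hydrogen and nothing else beyond the ring bonds. C7 and C8 bear their carbonyl oxygens and no other group.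

Two bonds break, O2-C7 and C7-C8. These two cuts free C7 with O4 attached, and that pair departs as carbon monoxide, the second product. No new connection between atoms appears anywhere in the step; the remaining changes are changes of bond order. C7-O4 goes from the double bond of the ring to the triple bond drawn for carbon monoxide, with a formal negative charge on C7 and a formal positive charge on O4. O2-C3 rises to a double bond, and O2 ends as the ketone oxygen on C3. C5-C3 drops to a single bond. C8-C5 rises to a double bond. C8 ends as the ketene carbon, drawn with double bonds to C5 and to O1. The organic product is an open chain: the aryl group on the ketone carbon C3, then C5 with its hydrogen, then the ketene carbon C8.

Counted from the minimum at the reactant end of the path, the energies are electronic, at B3LYP-D3(BJ)/def2-SVP in the gas phase; how far a bond has come is measured by the share made of its change in Wiberg bond order from end to end of the path. The barrier comes to 28.1 kcal/mol, the reaction energy to +17.8 kcal/mol. The saddle point in numbers: O2-C7 2.06 Å (bond order 0.26) and C7-C8 2.08 Å (bond order 0.36). 67%: so far, on the mean, the two breaking bonds have come at the saddle point; over 294 steps of the class, computed alike, the median is 68%, and the middle eight tenths run from 66% to 73%: this step lies at the lower edge of that span, within a point of its end. Cut in two at their median reaction energy, +19.0 kcal/mol, these steps part so: the less uphill half has its saddle points at a median of 67%, the other half at 72%: in this class the bonds have come less far at the saddle points of the less uphill steps; this step is of the less uphill half. Three classes, computed alike and ordered by their median reaction energies, each with that median and, behind it, the median of how far the bonds have come at its saddle points: a ring closure of an N-acyl nitrile imine to a 1,3,4-oxadiazole, 44 steps: -31.9 kcal/mol, 16%; a transfer of two hydrogens from formic acid to an imine, drawn as one step, 75 steps: -19.4 kcal/mol, 50%; this step's class, 294 steps: +19.0 kcal/mol, 68%. Over the steps of this step's class the bond in O2-C7's place is the further along at the saddle point in 80 of every 100, the one in C7-C8's place in 0; in 20 the two are level or no call can be made; in this step O2-C7 is the further along. Within 5 points of the median of this step's class: there lie eight of ten or more of its steps, and so much a next step of the class has to allow for; less far the less uphill that next step is. At the more reliable ωB97M-V/def2-TZVP the median reaction energy for the ring closure of an N-acyl nitrile imine to a 1,3,4-oxadiazole would be about -41 kcal/mol in place of -31.9 kcal/mol.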